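`C[N+:5](C)([CH2:7][CH3:4])[CH-:1][c:8]1cccc(C#N)c1`

H4-C1 forms, H4-C4 breaks and C7-N5 breaks in this reaction: `C[N+:5](C)([CH2:7][CH3:4])[CH-:1][c:8]1cccc(C#N)c1>>[CH2:4]=[CH2:7].C[N:5](C)[CH2:1][c:8]1cccc(C#N)c1`. The step drawn here, read from left to right, is an alpha',beta elimination of a free ammonium ylide over five centres, the ylide carbon taking the beta hydrogen, giving an alkene and a tertiary amine. The reactant `[CH3:4][CH2:7][N+:5](C)(C)[CH-:1][c:8]1cccc(C#N)c1` has a formal positive charge on N5 and a formal negative charge on C1, and these two atoms are bonded to each other. Besides C1, N5 carries two methyl groups and an ethyl group, attached through C7. C4 is the methyl end of that ethyl group, and H4 is one of its three hydrogens. C1 holds one hydrogen and is bonded to C8, a carbon of a benzene ring; the ring has a cyano group meta to C8. In the reactant, C1, N5, C7, C4 and H4 make up an open chain of bonded atoms, and the new H4-C1 bond joins its two ends. H4 passes from C4 to C1, and C4-C7 rises to a double bond. One product is ethene, `[CH2:4]=[CH2:7]`, made up of C4 and C7. The other is `C[N:5](C)[CH2:1][c:8]1cccc(C#N)c1`, with N5 uncharged and bonded to two methyl groups and C1, which now holds two hydrogens, the former H4 among them. Every barrier is taken from the reactant at its lowest located minimum; nothing was optimised in a solvent model: the gas-phase geometries are kept, and the energy in such a model is computed on them as they are; one level serves throughout, B3LYP-D3(BJ)/def2-SVP, and the energies are electronic. This step's barrier is 11.5 kcal/mol in the gas phase and 18.7 kcal/mol in a conductor-like polarizable continuum model of acetonitrile: a change of +7.2 kcal/mol. Taking the 35 counted steps of the class together, the shift of the barrier has +6.3 kcal/mol as its median and +4.5 kcal/mol to +7.9 kcal/mol as the span of eight in ten; this step belongs to those counted and lies within that span. Turning to a further step of this class, the estimate of the barrier in the conductor-like model of acetonitrile is the value in the gas phase plus 6.3 kcal/mol; the margin that goes with the estimate is 1.8 kcal/mol (so far does the span reach from its median); no error of a continuum model is in that margin, only the spread of the shift. Worked through for this step, 11.5 kcal/mol plus 6.3 kcal/mol equals 17.8 kcal/mol, and the calculation in the conductor-like model of acetonitrile has 18.7 kcal/mol, so that 0.9 kcal/mol lies between the two, inside the margin; the barrier in the gas phase, left as it is, lies 7.2 kcal/mol from the value computed in the conductor-like model of acetonitrile. B3LYP-D3(BJ)/def2-SVP puts this step's gas-phase barrier too low: on the same geometries ωB97M-V/def2-TZVP gives 21.0 kcal/mol.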